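`C=[C:4](C)[CH:2]=O.[H]/N=C(\C)[NH2:3]`

Groups at the reacting atoms, as drawn: C2 is the aldehyde carbon of methacrolein, bearing its hydrogen and the carbonyl oxygen and joined to C4; C4 is the alkene carbon that carries a methyl group and the methylene end; N3 is the amino nitrogen of acetamidine, bearing two hydrogens, H3 among them, and joined to the amidine carbon, which also carries a methyl group and the imine nitrogen: `C=[C:4](C)[CH:2]=O.[H]/N=C(\C)[NH2:3]>>[H]/N=C(\C)[NH:3][CH:2]=O.C=[CH:4]C`. The steps of one class all share one pattern of changing bonds between the same elements; in this step a carbon-hydrogen bond forms, a carbon-nitrogen bond forms, a carbon-carbon bond breaks and a hydrogen-nitrogen bond breaks; the members are steps that start from two molecules, taken from a public data set and computed anew. The class takes in which changing bonds share an atom and leaves out all else in a structure; in size the members go up to 10 non-hydrogen atoms.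

C4-C2 is the single bond between the aldehyde carbon and the alkene carbon, and it breaks. N3-C2 forms, so the formyl unit passes from C4 to N3. H3 leaves N3 and goes to C4: N3-H3 breaks and H3-C4 forms. At the saddle point the reacting atoms H3, N3, C2 and C4 form a ring of four atoms. The products are a formyl amidine, in which N3 now bears one hydrogen, the amidine carbon and C2, and propene, in which C4 now bears the former H3, its methyl group and the methylene end.

Both barriers are electronic energies in the gas phase, counted from the separated molecules, on geometries from B3LYP-D3(BJ)/def2-SVP. -5.3 kcal/mol: by so much this step's barrier moves from B3LYP/def2-SVP, 68.5 kcal/mol, to B3LYP-D3(BJ)/def2-SVP, 63.2 kcal/mol. Among the 90 steps of its class computed alike the median move is -6.2 kcal/mol; between -7.7 kcal/mol and -4.5 kcal/mol lie eight of ten: this step lies inside that span. Take the barrier at B3LYP/def2-SVP of a next step computed alike and add the median of its class; the barrier at B3LYP-D3(BJ)/def2-SVP should lie within 1.7 kcal/mol of that: in the class itself that held for eight of ten or more of the steps. With nothing added this step's barriers at B3LYP/def2-SVP and at B3LYP-D3(BJ)/def2-SVP lie 5.3 kcal/mol apart; the sum with the median, 62.3 kcal/mol, is 0.9 kcal/mol off, within the allowance. This step is one of the 90 steps counted.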